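`Br[C:6]#[N+:7][O-:4].C[C:1](C)=[CH:9]c1cccnc1`

Two bonds have to be made, C6-C9 and O4-C1, in the step drawn as `Br[C:6]#[N+:7][O-:4].C[C:1](C)=[CH:9]c1cccnc1>>C[C:1]1(C)[O:4][N:7]=[C:6](Br)[C@H:9]1c1cccnc1`. The drawing deserves a careful reading. The left molecule, `Br[C:6]#[N+:7][O-:4]`, is a chain of four heavy atoms: bromine sits on C6, C6 is tied to N7 by a triple bond, and N7 is tied to O4. Formal charges stand on this chain, plus on N7 and minus on O4. The other molecule, `C[C:1](C)=[CH:9]c1cccnc1`, holds two methyl groups on C1, while C9 holds a hydrogen and a pyridine ring; C1 and C9 share a double bond. C6 and O4 both sit on N7, and C1 and C9 sit side by side, so each new bond spans the two molecules. The ring in the drawn product holds C1, O4, N7, C6 and C9, five atoms in all. C9-C1, drawn double, drops to a single bond. C6-N7, drawn triple on the left, stands double in that ring.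

The step drawn here, read from left to right, is a 1,3-dipolar cycloaddition of a nitrile oxide to an alkene. The path runs in one stage.

A drawing carries atoms and their connections, and a sceptic wants energies as well. To keep the count honest, here the level is B3LYP-D3(BJ)/def2-SVP in the gas phase, energies are told in electronic energy and a barrier is measured from the complex of the two partners, save where something else is named. Bond orders are Wiberg bond orders in the IAO basis.

Where on the path does the transition state lie? The transition state is reached at 26% of the stretch of the path in which the bonds change. How high is that saddle point above the complex of the two partners? The calculation gives a barrier that comes to 13.1 kcal/mol above the complex of the two partners, in electronic energy at B3LYP-D3(BJ)/def2-SVP in the gas phase. Beside it stands a barrier that comes to 15.9 kcal/mol above the complex of the two partners, in electronic energy at ωB97M-V/def2-TZVP//B3LYP-D3(BJ)/def2-SVP in the gas phase. Is this saddle point early or late, and by what measure? Early or late is judged here by the bond orders: on average the two forming bonds have come 22% of their way at the transition state (early under 40%, late over 60%), which makes it early; the place on the way, in per cent of the stretch, is a second measure.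

An average is one number for two bonds, and the atoms themselves deserve a look: C6 facing C9, O4 facing C1. Where do C6-C9 and O4-C1 stand further along the path? 49% of the way along the stretch of the path in which the bonds change, the electronic energy at B3LYP-D3(BJ)/def2-SVP in the gas phase lies 6.5 kcal/mol above the complex of the two partners; C6-C9 measures 1.98 Å (bond order 0.59), O4-C1 measures 2.20 Å (0.40). And what do C6-C9 and O4-C1 show at the close of that stretch? 98% of the way along that stretch, the energy lies at -33.1 kcal/mol; C6-C9 measures 1.56 Å (bond order 0.95), O4-C1 measures 1.63 Å (0.80). From the point at 98% of that stretch the energy has 9.7 kcal/mol yet to fall to the minimum at the product end of the path. The calculation assigns the step a -42.8 kcal/mol reaction energy between the minima at the two ends of the path, in electronic energy at B3LYP-D3(BJ)/def2-SVP in the gas phase. On the same geometries the more reliable ωB97M-V/def2-TZVP gives this step a reaction energy of -53.4 kcal/mol.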